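How far along its path does the saddle point of this step lie, and does that go with the rest of its class?

Let us begin with the groups on the reacting atoms, as the structures draw them, in the step `CS[C:5]([O:8][CH2:9][CH2:7]C)=[S:3]>>C[CH:7]=[CH2:9].CS[C:5](=[O:8])[SH:3]`. As drawn, from left to right, this step is a Chugaev elimination.

Now walk along the reactant, `C[CH2:7][CH2:9][O:8][C:5](=[S:3])SC`, a xanthate ester, atom by atom. The central carbon C5 carries three groups: the sulfur S3, joined by a double bond; the oxygen O8, joined by a single bond; and a methylthio group, which stands on C5 on both sides of the arrow. From O8 the chain continues as a propyl group. Its methylene end, C9, is the carbon bonded to O8, and it bears two hydrogens. Next along the chain comes C7, which is bonded to C9 and carries the hydrogen H7, one further hydrogen and a terminal methyl group. That methyl group is the only carbon substituent on C7 besides C9.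

Now ask which bonds must change when you compare the two sides. One bond forms: H7-S3, a new bond from the sulfur to the hydrogen. Two bonds break: H7-C7 and C9-O8. The remaining three bonds stay in place and change their order. C7-C9 rises to a double bond. O8-C5 rises to a double bond. C5-S3 drops to a single bond.

Look at what that leaves. The chain comes away from O8 as propene, `[CH2:9]=[CH:7]C`, with C7 and C9 as its double-bonded carbons, the methyl group still on C7, and C9 as a methylene end. The other product, `CS[C:5](=[O:8])[SH:3]`, keeps the methylthio group on C5, has O8 as its carbonyl oxygen, and holds the former H7 on S3 as a thiol group. Notice that the hydrogen has moved from carbon to sulfur, and that the oxygen which held the chain now holds C5 alone.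

As for the shape, at the saddle point the reacting atoms H7, S3, C5, O8, C9 and C7 form a ring of six atoms. The methylthio group on C5 and the methyl group on C7 are not part of that ring.

A bond's progress is the share made of its change in Wiberg bond order from end to end of the path; the energies, electronic, in the gas phase, at B3LYP-D3(BJ)/def2-SVP, count from the minimum at the reactant end of the path. 39.6 kcal/mol is the barrier, +8.1 kcal/mol the reaction energy. The saddle point has H7-S3 at 1.82 Å (bond order 0.31), H7-C7 at 1.24 Å (bond order 0.58) and C9-O8 at 2.06 Å (bond order 0.33). On the mean the three forming and breaking bonds have come 45% of their way at the saddle point; the 42 steps of its class computed alike show a median of 45%, eight of ten between 40% and 50%: this step lies inside that span. Up to a reaction energy of +2.6 kcal/mol, their median, these steps make up the half with the lower reaction energies, with saddle points at a median of 41%; the other half at 48%: in this class the bonds have come less far at the saddle points of the steps with the lower reaction energies; this step is of the half with the higher reaction energies. Beside two other classes computed alike, from the most downhill on, each with its median reaction energy and the median of how far the bonds have come at its saddle points: 166 steps of the kind an intramolecular Diels-Alder reaction: -36.3 kcal/mol, 35%; 94 steps of the kind a six-electron ring closure of a dienylketene to a cyclohexa-2,4-dienone: -28.2 kcal/mol, 28%; this step's own class, 42 steps: +2.6 kcal/mol, 45%. Eight of ten or more of the steps of this step's class keep within 5 points of its median; allow for as much on a next step of the class; less far the lower that next step's reaction energy.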